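Student: In `COC(=O)[C:8]1=[C:1](c2ccc(F)cc2)[N:5](C)[C:3](=[O:7])[C:4]1=[O:6]>>COC(=O)[C:8](/[C:1](c1ccc(F)cc1)=[N:5]/C)=[C:4]=[O:6].[C-:3]#[O+:7]`, which bonds have to be made and broken at N5, C3 and C4, and what stands on each side?

Tutor: Two bonds break, N5-C3 and C3-C4, and no bond forms between atoms that are apart in the reactant. The step drawn here, read from left to right, is a loss of carbon monoxide from a pyrrole-2,3-dione to an imidoylketene. The reactant, `COC(=O)[C:8]1=[C:1](c2ccc(F)cc2)[N:5](C)[C:3](=[O:7])[C:4]1=[O:6]`, holds one five-membered ring with a nitrogen atom and two neighbouring carbonyl groups. Both broken bonds end at C3, the carbonyl carbon of that ring bonded to N5, and with them gone C3 leaves with O7 as a separate molecule, `[C-:3]#[O+:7]`. C3-O7 rises to a triple bond, and this product is drawn with a formal negative charge on C3 and a formal positive charge on O7. The other product, `C/[N:5]=[C:1](/[C:8](=[C:4]=[O:6])C(=O)OC)c1ccc(F)cc1`, is the opened ring: an open chain whose ends are N5 and C4. N5 bears a methyl group, C1 a fluorophenyl group, and C8 a methyl ester group. N5-C1 rises to a double bond, where the reactant has a single bond. C8-C1, the double bond of the ring, drops to a single bond. C4-C8 rises to a double bond, where the reactant has a single bond, and C4 stands in the ketene unit, doubly bonded to C8 on one side and to O6 on the other.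

Energies, geometries and harmonic frequencies alike come from B3LYP-D3(BJ)/def2-SVP, gas phase; in this class one molecule becomes two; each reaction energy is the difference between the separate, relaxed molecules of the two sides: what the product side has, less what the reactant side has. For this step the calculation gives a reaction energy of 40.3 kcal/mol in electronic energy and of 35.4 kcal/mol with zero-point energy: its correction is -4.9 kcal/mol. The correction is a change in zero-point energy, the energy that every vibration keeps even at absolute zero: where one molecule splits, some of its vibrations turn into translation and rotation of the two parts, which takes from the product side's zero-point energy. Over all 8,144 computed steps in which one molecule becomes two, whatever their class, none larger than 24 non-hydrogen atoms, the median of the corrections is -3.8 kcal/mol and four in five fall between -5.0 kcal/mol and -2.4 kcal/mol; for a step whose class is not counted, that gives: electronic reaction energy less 3.8 kcal/mol, margin 1.4 kcal/mol. For the 226 steps counted in this class alone the correction has a median of -4.8 kcal/mol and spans -5.1 kcal/mol to -4.6 kcal/mol in four cases of five; this step's own correction lies inside that range. The finer rule puts the reaction energy with zero-point energy of a further step of the class at its electronic reaction energy less 4.8 kcal/mol, margin 0.3 kcal/mol (how far that range reaches from its median); the two margins come from how far the corrections scatter; the error of the level itself is in neither. Worked on this step, the rule by the count of molecules gives 36.5 kcal/mol; computed: 35.4 kcal/mol; 1.1 kcal/mol apart, inside the count's margin of 1.4 kcal/mol. With the class known, 40.3 kcal/mol less 4.8 kcal/mol comes to 35.5 kcal/mol, which leaves 0.1 kcal/mol to the computed 35.4 kcal/mol, inside the class's margin of 0.3 kcal/mol; on this step the class's rule is the closer of the two. With the geometries unchanged, a better level, ωB97M-V/def2-TZVP, gives this step an electronic reaction energy of +29.1 kcal/mol.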